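Which atoms change in this step, and what sits on them? Let us start from the drawing: `CC(C)O[CH2:5][C:3][Cl:4]>>CC(C)O/[CH:5]=[CH:3]\[Cl:4]`. On the left, C5 bears the oxygen of an isopropoxy group and two hydrogens, H5 among them, and its neighbour C3 bears the chlorine Cl4 and no hydrogen. As drawn, from left to right, this step is a 1,2-shift of hydrogen in a singlet carbene. The molecule on the left is the carbene: C3 has two bonds, one to C5 and one to Cl4. The molecule on the right is an alkene with the isopropoxy group on one carbon and the chlorine on the other, and each of these two carbons bears one hydrogen. H5 passes from C5 to C3: H5-C3 is the new bond, and H5-C5 is lost. C5-C3 rises to a double bond. The energies are electronic, in the gas phase; each reaction energy is taken between the reactant and the product, each at its lowest located minimum; the two levels differ in how the energy is computed, not in the structures: the geometries are those of B3LYP-D3(BJ)/def2-SVP. The reaction energy of this step is -63.2 kcal/mol at B3LYP-D3(BJ)/def2-SVP, -62.4 kcal/mol at B3LYP-D3(BJ)/def2-TZVP; the shift is +0.8 kcal/mol. In this class, with 117 steps counted, the shift has a median of +1.5 kcal/mol, eight of ten from +0.7 kcal/mol to +2.2 kcal/mol; this step is among those counted and lies inside that span. For a further step in this class, its reaction energy at B3LYP-D3(BJ)/def2-SVP plus 1.5 kcal/mol stands for the one at B3LYP-D3(BJ)/def2-TZVP, give or take 0.8 kcal/mol, that span's farthest reach from its median; it is the shift's spread that the margin measures: how near either level comes to the true value is another matter. For this step the rule yields -63.2 kcal/mol plus 1.5 kcal/mol, that is -61.7 kcal/mol, where B3LYP-D3(BJ)/def2-TZVP gives -62.4 kcal/mol, a gap of 0.7 kcal/mol, inside the margin.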